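Start with what the drawing of `C[C:8](=O)[O:7][O:4][CH2:9][NH2:3]` shows. C8 is a carbonyl carbon that bears a methyl group and the peroxide oxygen O7. O7 is bonded to O4, O4 to the methylene carbon C9, and C9 carries the amino nitrogen N3. The products are `[O-:7][O+:4]=[CH2:9]` and `C[C:8](=O)[NH2:3]`. To get there, C8-N3 forms while C8-O7 breaks and C9-N3 breaks. The oxygen-oxygen link stays, and C9-O4, drawn single in the reactant, rises to a double bond in the fragment that keeps the formal charges on O4 and O7. The whole change is `C[C:8](=O)[O:7][O:4][CH2:9][NH2:3]>>[O-:7][O+:4]=[CH2:9].C[C:8](=O)[NH2:3]`. At the saddle point the reacting atoms N3, C8, O7, O4 and C9 form a ring of five atoms.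

What has to be fixed before any height can be quoted? The convention: the level is B3LYP-D3(BJ)/def2-SVP in the gas phase and the energies are given in electronic energy, unless something else is named; a barrier is counted from the minimum at the reactant end of the path. The saddle point and the minima on both sides were optimised at that level, and every other level is a single point on those structures.

How high is the climb, and how does the number move when the level changes? For the geometry's own level the calculation gives a 50.2 kcal/mol barrier in electronic energy above the minimum at the reactant end of the path at B3LYP-D3(BJ)/def2-SVP in the gas phase. What do the other two levels say of the same saddle point? One of them gives a 53.7 kcal/mol barrier in electronic energy above the minimum at the reactant end of the path at M06-2X/def2-TZVP//B3LYP-D3(BJ)/def2-SVP in the gas phase. The other gives a 52.5 kcal/mol barrier in electronic energy above the minimum at the reactant end of the path at ωB97M-V/def2-TZVP//B3LYP-D3(BJ)/def2-SVP in the gas phase.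

And where does the path end, in energy? At the geometry's own level the calculation gives a 38.6 kcal/mol reaction energy in electronic energy between the minima at the two ends of the path at B3LYP-D3(BJ)/def2-SVP in the gas phase. Then comes a 43.8 kcal/mol reaction energy in electronic energy between the minima at the two ends of the path at M06-2X/def2-TZVP//B3LYP-D3(BJ)/def2-SVP in the gas phase. The third level gives a 42.4 kcal/mol reaction energy in electronic energy between the minima at the two ends of the path at ωB97M-V/def2-TZVP//B3LYP-D3(BJ)/def2-SVP in the gas phase.

What remains is the size of each shift against the geometry's own level. According to the calculation, going from B3LYP-D3(BJ)/def2-SVP to M06-2X/def2-TZVP//B3LYP-D3(BJ)/def2-SVP, in electronic energy in the gas phase, raises the barrier, counted from the minimum at the reactant end of the path, by 3.5 kcal/mol. In the same way, going from B3LYP-D3(BJ)/def2-SVP to ωB97M-V/def2-TZVP//B3LYP-D3(BJ)/def2-SVP, in electronic energy in the gas phase, raises the barrier, counted from the minimum at the reactant end of the path, by 2.3 kcal/mol.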